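`c1cccc(-c2ccn3n[c:8]([NH:1][C:6](=[O:7])[c:2]4[cH:4]cc[o:5]4)nc3c2)c1`

C6 carries O7 and C2 of the furan ring. N1 carries H1 and C8 of a triazole ring, and that ring is fused to a pyridine ring with a phenyl group on it. Here is the whole molecule: `c1cccc(-c2ccn3n[c:8]([NH:1][C:6](=[O:7])[c:2]4[cH:4]cc[o:5]4)nc3c2)c1`. The bond that turns is C6-N1. What happens here is a rotation about the carbon-nitrogen bond of an N-aryl amide. I take that bond as my axis. Coordinates and energies are those of the neural network potential OrbMol v2. First comes the forecast.

The forecaster saw the drawing, the kind of step and a note on the starting form, and no number. It reasoned that turning the amide bond broke the donation of the N1 lone pair into the carbonyl, and it began from the usual cost of twisting a secondary amide in the gas phase. It then went below that cost: at the saddle the freed lone pair could flow into the electron-poor triazole ring, the furan already donated into the carbonyl, and the start carried some strain from O7 sitting near a ring nitrogen lone pair beside C8. It placed the end above the start, with H1 beside O7 and the rings facing each other, yet by less than in ordinary anilides, as the triazole ring had no ortho hydrogens and could stay nearly flat. A furan hydrogen could also touch a ring nitrogen, and the oxygen-nitrogen repulsion of the start was relieved, while the start kept its better dipole alignment and its contact between H1 and the furan oxygen. It expected the axis to stretch at the saddle as its double-bond character was lost, with the ring donation adding little to that.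

Now I open the calculation. Gas-phase electronic energy is meant, counted from the starting form. I read a climb of 12.8 kcal/mol to the saddle point. The barrier rests on a single starting conformer. I turn to the end point. The end lies 3.0 kcal/mol above the start, and that leaves a barrier of 9.8 kcal/mol for the way back.

I walk the path next. At the outset C8 stands on the side of O7, and at the finish H1 does. The torsion O7-C6-N1-H1 goes from about 180° through 72° at the top to about 10°. The torsion angle O7-C6-N1-C8 moves from about 0° at the outset to -61° at the top and to about -150° at the finish. At the top C8 and H1 straddle the carbonyl plane and lean toward O7. N1-C8 turns as well on the way. At the outset C6-N1 is 1.38 Å, at the top 1.44 Å, at the finish 1.38 Å. C6-O7 runs from 1.21 Å at the outset to 1.20 Å at the top and to 1.21 Å at the finish. The angle sum at N1 moves from 360° through about 345° at the top to 357°. The tilt about C6-C2, counted from flat, reads about 0° at the top, against about 0° at the outset and about 30° at the finish. H1···O5 is 2.2 Å at the outset, 3.3 Å at the top and 3.8 Å at the finish.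

I note where these values come from. OrbMol v2 approximates ωB97M-V/def2-TZVPD. I also mark the limit of this path. Just one of the two ways over the top was followed.

I hold the forecast against all this. For the barrier the forecast stood at 15.0 kcal/mol, 2.2 kcal/mol too high. The guess of 3.0 kcal/mol for end minus start met the computed value. For the axis at the transition state the guess came to 1.43 Å, 0.01 Å too short.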